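Which way round can this diene add to this aldehyde, and how high is the barrier on each way?

Look first at what is drawn. The diene is `COC/[CH:5]=[CH:3]/[CH:2]=[CH2:1]`. Its two ends differ: C1 is a bare methylene end, while C5 carries the methoxymethyl group. The aldehyde is `c1coc(C[CH:8]=[O:6])n1`. Its carbonyl carbon C8 is double-bonded to O6 and carries a methylene group that leads on to an oxazole ring.

Now join the two molecules at both ends, and C1, C2, C3, C5, O6 and C8 close a ring of six atoms. One such path, as drawn, is `COC/[CH:5]=[CH:3]/[CH:2]=[CH2:1].c1coc(C[CH:8]=[O:6])n1>>COC[C@H:5]1[CH:3]=[CH:2][CH2:1][C@H:8](Cc2ncco2)[O:6]1`. The fork lies in which way round the aldehyde arrives. On the meta paths, C1-C8 and C5-O6 form. On the ortho paths, C5-C8 and C1-O6 form. Either way, C8-O6 drops to a single bond, C2-C3 rises to a double bond, and C1-C2 and C3-C5 each drop to a single bond. Each of the two pairs then splits by a shape name, exo or endo, and that makes four paths with four products. Exo meta leads to `COC[C@H]1C=CC[C@H](Cc2ncco2)O1`, endo ortho to `COC[C@H]1C=CCO[C@H]1Cc1ncco1`, endo meta to `COC[C@@H]1C=CC[C@H](Cc2ncco2)O1`, and exo ortho to `COC[C@H]1C=CCO[C@@H]1Cc1ncco1`.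

Before any numbers, here is what one would expect from the structures. The forecaster reasoned that C8 would be the electrophilic end of the aldehyde and that C1 would be the nucleophilic end of the diene. It reasoned that C1-C8 should be the bond these partners would seek, with the small oxygen paired to C5. It expected C8 and its side chain to keep clear of the methoxymethyl group on the meta paths. On the ortho paths C8 would have to approach C5, and the carbon-oxygen bond would have to close at the less favourable C1. Within the meta pair, the forecaster expected that endo would come first, with the oxazole ring lying over the diene. Within the ortho pair, the forecaster expected that endo would bring the two side chains onto the same face at C5 and C8, and that exo would relieve this. So the forecaster reasoned that exo ortho would come third and endo ortho fourth.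

The setting, unless another is named: electronic energy, ωB97M-V/def2-TZVP//B3LYP-D3(BJ)/def2-SVP, the gas phase, with a barrier measured from the separated molecules. Now the four barriers. The blind forecast that the barriers would rise in the order the endo meta path, the exo meta path, the exo ortho path and the endo ortho path does not hold: in rising order of the barrier in electronic energy above the separated molecules at ωB97M-V/def2-TZVP//B3LYP-D3(BJ)/def2-SVP in the gas phase: the endo meta path, 18.1 kcal/mol; the exo meta path, 20.8 kcal/mol, and the endo ortho path, 21.1 kcal/mol, about the same; the exo ortho path, 24.2 kcal/mol.

What do the four transition states look like? The bond orders are of Wiberg's kind, in the IAO basis and the charges are IAO charges, at B3LYP-D3(BJ)/def2-SVP. The transition state is central in all four paths. On the meta side, the optimised structures show 2.04 Å for C1-C8 and 2.08 Å for C5-O6 at the transition state of the exo meta path and 1.99 Å for C1-C8 and 2.12 Å for C5-O6 at the transition state of the endo meta path. C1-C8 is further along than C5-O6 at the transition state of the endo meta path. On the ortho side, the two structures show 2.06 Å for C5-C8 and 1.96 Å for C1-O6 at the transition state of the endo ortho path and 2.09 Å for C5-C8 and 2.00 Å for C1-O6 at the transition state of the exo ortho path.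

Set the two meta paths side by side: they share their new bonds and differ in the shape name. In the calculation, the barrier in electronic energy above the separated molecules at ωB97M-V/def2-TZVP//B3LYP-D3(BJ)/def2-SVP in the gas phase of the endo meta path lies 2.7 kcal/mol below that of the exo meta path. For this pair, the endo meta path is favoured over the exo meta path, of the paths computed. Crossing to the ortho side, the barrier in electronic energy above the separated molecules at ωB97M-V/def2-TZVP//B3LYP-D3(BJ)/def2-SVP in the gas phase of the endo ortho path lies 3.0 kcal/mol above that of the endo meta path. The remaining ortho path completes the comparison: the barrier in electronic energy above the separated molecules at ωB97M-V/def2-TZVP//B3LYP-D3(BJ)/def2-SVP in the gas phase of the exo ortho path lies 6.1 kcal/mol above that of the endo meta path.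

Then turn to the carbonyl oxygen O6, an atom common to all four paths. In rising order of the charge on O6 at the transition state: the endo meta path, -0.48 e, and the exo meta path, -0.47 e, about the same; the endo ortho path, -0.44 e, and the exo ortho path, -0.44 e, about the same.

Does the charge on O6 go along with the barrier here?

Among the four paths, in every pair that differs in both, the lower barrier in electronic energy above the separated molecules at ωB97M-V/def2-TZVP//B3LYP-D3(BJ)/def2-SVP in the gas phase goes with the more negative charge on O6 at the transition state; in two further pairs the barrier differs though that charge does not.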